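Start with what sits around the reacting atoms in `C[CH2:4][OH:6].c1cc(C[CH:2]=[O:8])co1>>C[CH:4]=[O:6].c1cc(C[CH2:2][OH:8])co1`. In the alcohol, C4 carries a methyl group, the hydrogen H4 and the oxygen O6, and O6 carries H6. In the other molecule, C2 is an aldehyde carbon, double-bonded to O8, with a methylene group as its neighbour. That methylene group hangs on a furan ring, and the ring stays as drawn on both sides of the arrow.

As drawn, from left to right, this step is an uncatalysed transfer of two hydrogens from an alcohol to a carbonyl group.

Reading across the arrow, H4-C2 and H6-O8 form, while H4-C4 and O6-H6 break. C4-O6 rises to a double bond and C2-O8 drops to a single bond.

When somebody quotes the barrier for this, which number do they mean? How high is the pass between the left side and the right? Which starting point is that height counted from? Does the height move when the energy method changes, or when a medium surrounds the molecules? And where does the step land once both hydrogens have moved?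

Unless something else is named, an energy here is an electronic energy at ωB97M-V/def2-TZVP on geometries from B3LYP-D3(BJ)/def2-SVP in the gas phase and a barrier is counted from the separated molecules. For this pair of molecules the calculation arrives at a barrier of 27.3 kcal/mol above the separated molecules, in electronic energy at ωB97M-V/def2-TZVP//B3LYP-D3(BJ)/def2-SVP in the gas phase.

The two molecules also form a complex, and that gives a second place to start counting. The same saddle point then comes with a barrier of 33.0 kcal/mol above the complex of the two partners, in electronic energy at ωB97M-V/def2-TZVP//B3LYP-D3(BJ)/def2-SVP in the gas phase. As for the gap between the two starting points, counted from the complex of the two partners the barrier in electronic energy at B3LYP-D3(BJ)/def2-SVP in the gas phase is 9.3 kcal/mol higher than counted from the separated molecules. One caution: in a basis of this size each partner borrows the other's basis functions once the two are close, which lowers the complex and the transition state by a few kcal/mol against the separated molecules (basis-set superposition).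

Now the structures stay put and only the energy method changes. On the geometries optimised at B3LYP-D3(BJ)/def2-SVP, the saddle point's and those of the minima on both sides, the barrier in electronic energy above the separated molecules in the gas phase comes to 18.6 kcal/mol at B3LYP-D3(BJ)/def2-SVP, 21.5 kcal/mol at B3LYP-D3(BJ)/6-31G(d), 19.9 kcal/mol at PBE0-D3(BJ)/def2-TZVP and 27.3 kcal/mol at ωB97M-V/def2-TZVP. Read as a shift, with B3LYP-D3(BJ)/def2-SVP as the reference, B3LYP-D3(BJ)/6-31G(d)//B3LYP-D3(BJ)/def2-SVP gives a barrier, counted from the separated molecules, that is 2.9 kcal/mol higher, in electronic energy in the gas phase. Likewise, with B3LYP-D3(BJ)/def2-SVP as the reference, PBE0-D3(BJ)/def2-TZVP//B3LYP-D3(BJ)/def2-SVP gives a barrier, counted from the separated molecules, that is 1.3 kcal/mol higher, in electronic energy in the gas phase.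

Last comes the medium around the molecules. Two solvents and two continuum models make four cases. For the first solvent, at B3LYP-D3(BJ)/def2-SVP, in electronic energy, a conductor-like polarizable continuum model of acetonitrile in place of the gas phase raises the barrier, counted from the separated molecules, by 1.9 kcal/mol, while at B3LYP-D3(BJ)/def2-SVP, in electronic energy, the SMD (solvation model based on density) continuum model of acetonitrile in place of the gas phase moves the barrier, counted from the separated molecules, by 1.0 kcal/mol: the two values count as about the same. Turning to the second solvent, at B3LYP-D3(BJ)/def2-SVP, in electronic energy, a conductor-like polarizable continuum model of toluene in place of the gas phase raises the barrier, counted from the separated molecules, by 1.1 kcal/mol, while at B3LYP-D3(BJ)/def2-SVP, in electronic energy, the SMD (solvation model based on density) continuum model of toluene in place of the gas phase moves the barrier, counted from the separated molecules, by 0.7 kcal/mol: the two values count as about the same.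

That leaves the far side of the pass. The step shows a -1.7 kcal/mol reaction energy between the minima at the two ends of the path, in electronic energy at B3LYP-D3(BJ)/def2-SVP in the gas phase. The path ends with a -1.9 kcal/mol reaction energy between the minima at the two ends of the path, in electronic energy at ωB97M-V/def2-TZVP//B3LYP-D3(BJ)/def2-SVP in the gas phase.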